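What does it cost to clear the two formal charges off this adduct? The step as drawn: `C[C@@H](O)[C@H]1C(=O)N2C(C(=O)O)=C(S[C@H]3C[C@@H](C(=O)N(C)C)[N@@H+:10]([C@](Oc4ccccc4)(OC(C)(C)C)[O-:6])C3)S[C@H]12.[c:2]1(=[O:7])cccc[nH:1]1>>[C@H]1([C@@H](C)O)C(=O)N2C(=C(S[C@H]3C[C@H]([N:10]([C@@](Oc4ccccc4)([OH:6])OC(C)(C)C)C3)C(N(C)C)=O)S[C@H]12)C(O)=O.c1ccc[c:2]([OH:7])[n:1]1`

As drawn, the step is a proton relay via 2-pyridone that turns a zwitterionic tetrahedral adduct into the neutral one.

Take the left side. The substrate holds a five-membered ring with one nitrogen in it. That nitrogen is N10. It bears H10 and a positive formal charge, and the ring carbon next to it bears the dimethylamide group. N10 is also bonded to a carbon that carries O6, with a negative formal charge, plus a phenoxy group and a tert-butoxy group. Elsewhere in the molecule sit a four-membered lactam ring and a carboxylic acid group, and no bond of theirs is drawn as forming or breaking. The pyridone has H1 on N1, and next to N1 stands C2 with its double bond to O7.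

Now the right side. Two bonds form, O6-H1 and H10-O7, and two break, N10-H10 and N1-H1. O7-C2 drops to a single bond. The pyridone gives up the hydrogen on its nitrogen and takes one on its oxygen, and the product adduct carries neither formal charge.

Two questions stand open. At the transition state, does O6 or O7 hold its incoming hydrogen closer? And which of the two bonds to nitrogen has stretched more?

Here, GFN2-xTB yielded the Wiberg bond orders. On the oxygen side, O6-H1 in the transition state, 1.15 Å, is shorter than H10-O7, 1.42 Å. On the nitrogen side, N10-H10 at the saddle, 1.12 Å, is shorter than N1-H1, 1.35 Å. For scale, the bonds that break measure N10-H10 at 1.05 Å at the path's start and N1-H1 at 1.05 Å at the path's start. The new bonds measure O6-H1 at 0.99 Å at the end of the path and H10-O7 at 1.00 Å at the path's product end.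

How far has each bond changed in terms of bonding? The forming pair shows an O6-H1 bond order of 0.50 at the saddle and an H10-O7 bond order of 0.24. The breaking pair shows an N10-H10 bond order of 0.64 and an N1-H1 bond order of 0.36. The carbon-oxygen bond of the pyridone shows an O7-C2 bond order of 1.37.

Now the price. Counting starts at the starting minimum, in gas-phase electronic energy, unless noted; at the reactant end the molecules form a single complex. The source of structures and energies is a neural network potential named OrbMol v2. The computation yields a barrier that comes to 4.9 kcal/mol. The step as a whole comes out with a -2.0 kcal/mol reaction energy between the minima at either end, with the products together as one complex. The path started from a single initial conformer. The potential imitates ωB97M-V in def2-TZVPD. The energy of the saddle point was lowered by three tenths of a kcal/mol, a correction fitted to DFT on steps of this kind.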